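Which bonds have to be made and broken in `C[Si](C)(C)C[C:3]1=[CH:2][C:7](=O)[C@H:8]1C#N>>C[Si](C)(C)C/[C:3]([CH:2]=[C:7]=O)=[CH:8]\C#N`? C7-C8 breaks. C7-C2 rises to a double bond, C3-C8 rises to a double bond, and C2-C3 drops to a single bond.

As drawn, from left to right, this step is an electrocyclic ring opening of a cyclobutenone to a vinylketene.

What does the reactant hold at these atoms? Its four-membered ring runs C3, C2, C7, C8. C7 is the carbonyl carbon. C2 bears one hydrogen. C3 carries the trimethylsilylmethyl group. C8 carries the cyano group and one hydrogen, and it is the one stereocentre of the ring.

What is new in the product? The ring is open, and the chain ends in the ketene unit at C7. C7 bears two double bonds, one to oxygen and one to C2. The cyano group stands on C8, now an alkene carbon that also bears one hydrogen.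

Electronic energies in the gas phase, barriers from the minimum at the reactant end of the path; both levels on geometries from B3LYP-D3(BJ)/def2-SVP. -1.4 kcal/mol: by so much this step's barrier moves from B3LYP-D3(BJ)/def2-SVP, 16.8 kcal/mol, to B3LYP-D3(BJ)/def2-TZVP, 15.4 kcal/mol. Its class, 96 steps computed alike, has a median of -1.4 kcal/mol for that change, with eight of ten from -1.9 kcal/mol to -1.1 kcal/mol: this step lies inside that span. Take the barrier at B3LYP-D3(BJ)/def2-SVP of a next step computed alike and add the median of its class; the barrier at B3LYP-D3(BJ)/def2-TZVP should lie within 0.5 kcal/mol of that: it held in eight of ten or more of these steps. This step's own barriers, 16.8 kcal/mol at B3LYP-D3(BJ)/def2-SVP and 15.4 kcal/mol at B3LYP-D3(BJ)/def2-TZVP, differ by 1.4 kcal/mol; once the median is added the distance is 0.0 kcal/mol (the sum: 15.4 kcal/mol): within the allowance. This step is one of the 96 steps counted.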